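A forecaster handed this step could see the structures, the list of bonds that change, the level and the medium; it could see no number of the calculation. The step as drawn is `[H]/[N:6]=[CH:8]\N.O=[CH:1][NH2:9]>>N[CH:8]([NH:6][CH:1]=O)[NH2:9]`. Partner A is `[H]/[N:6]=[CH:8]\N`, which bears N6 and C8, and partner B is `[NH2:9][CH:1]=O`, which bears C1 and N9. In partner A, C8 carries an amino group, a hydrogen and a double bond to N6. In partner B, C1 carries a hydrogen, a double bond to oxygen and a single bond to N9. In the product, C8 carries three nitrogens: its old amino group, N6 and N9. N6 now bears the formyl group, with C1 still joined to its oxygen and its hydrogen. Every hydrogen stays on the atom that carries it in the drawing. Thus C8-N9 forms, N6-C1 forms, N9-C1 breaks and C8-N6 drops to a single bond. The reacting atoms C8, N6, C1 and N9 make up a ring of four atoms at the transition state.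

The forecaster reasoned that the lone pair on N6 should attack the carbonyl carbon C1 readily. It thought that the amino group on C8 would push electron density into the double bond and so help N6. The weak point was expected to be N9. The forecaster reasoned that an amide nitrogen should be a poor nucleophile because its lone pair would be delocalized into the carbonyl. It also judged that the amide bond would have partial double-bond character. Orbital overlap inside the four-membered ring was expected to be poor. The forecaster concluded that forcing N9 onto C8 while its bond to C1 breaks would be the costly part of the step. The barrier was thought to lie in the range of uncatalyzed four-center exchanges at carbonyl and imine carbons. For the geometry, the forecaster expected N6-C1 to be the more advanced of the two new bonds, since the attack of N6 on C1 should be the favorable part and should pyramidalize C1. It expected C8-N9 to be less developed because N9 would be reluctant and C8 would have to rehybridize. It pictured N6-C1 well formed, C8-N9 partly formed and N9-C1 stretched but unbroken, and it concluded that the transition state would be central.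

The calculation locates a saddle point with a single imaginary frequency of 490i cm-1, and the path runs in one stage. The optimised structures have N6-C1 at 1.37 Å at the product end of the path and N6-C1 at 1.60 Å at the transition state. For this contact, the forecast of 1.65 Å for N6-C1 was 0.05 Å too long, which counts as a hit. The other new bond shows C8-N9 at 1.45 Å at the product end of the path and C8-N9 at 1.93 Å at the transition state. The forecast of 1.95 Å for C8-N9 was 0.02 Å too long, which counts as a hit. The bond being given up shows N9-C1 at 1.35 Å at the reactant end of the path and N9-C1 at 1.63 Å at the transition state.

The motion across the saddle point is shared among these three bonds. C8-N9 makes up 71% of the stretching of the three forming and breaking bonds in the imaginary mode, and N9-C1 makes up 17% of the stretching of the three forming and breaking bonds in the imaginary mode. N6-C1 makes up 12% of the stretching of the three forming and breaking bonds in the imaginary mode.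

Lengths alone leave open how far each bond has come. On that question, by bond order is meant the Wiberg bond order in the IAO basis, at B3LYP-D3(BJ)/def2-SVP. The two new bonds carry an N6-C1 bond order of 0.73 at the transition state and a C8-N9 bond order of 0.45. The two old bonds stand at an N9-C1 bond order of 0.71 and a C8-N6 bond order of 1.21. N6-C1 stands at 61% of its change in bond order, and C8-N9 stands at 45% of its change in bond order. N9-C1 stands at 45% of its change in bond order. At the transition state, C8-N9 is less advanced than N6-C1, and N6-C1 is further along than N9-C1 at the transition state. Along the path C8-N9 and N9-C1 change together. The three forming and breaking bonds have made 50% of their change in bond order on average at the transition state. The blind forecast that the transition state would be central holds: the saddle point is central.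

What remains is the cost of reaching this structure. Energies are given in electronic energy at ωB97M-V/def2-TZVP//B3LYP-D3(BJ)/def2-SVP in the gas phase, unless something else is named, and a barrier is counted from the separated molecules. That cost divides into a distortion term for each partner and an interaction term between them. The 13.9 kcal/mol of electronic energy to distort partner A, the 45.0 kcal/mol of electronic energy to distort partner B and the electronic interaction energy of -18.0 kcal/mol between them add up to the barrier of 40.9 kcal/mol in electronic energy above the separated molecules at B3LYP-D3(BJ)/def2-SVP in the gas phase. On the frontier orbitals, the gap from the HOMO of partner A to the LUMO of partner B at B3LYP-D3(BJ)/def2-SVP, 7.3 eV, is smaller than the gap from the HOMO of partner B to the LUMO of partner A at B3LYP-D3(BJ)/def2-SVP, 8.1 eV. The barrier itself comes last: on the geometries optimised at B3LYP-D3(BJ)/def2-SVP, the saddle point's and those of the minima on both sides, the barrier in electronic energy above the separated molecules in the gas phase comes to 40.9 kcal/mol at B3LYP-D3(BJ)/def2-SVP, 43.2 kcal/mol at M06-2X/def2-TZVP and 42.9 kcal/mol at ωB97M-V/def2-TZVP. The blind forecast of 42.0 kcal/mol for the barrier in electronic energy above the separated molecules at ωB97M-V/def2-TZVP//B3LYP-D3(BJ)/def2-SVP in the gas phase was 0.9 kcal/mol too low, which counts as a hit.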